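The forecaster thought at once of a four-centre exchange of two carbon-carbon bonds. The reactant is `C=C[C:5](=O)[CH2:1][CH:4](N)[CH:9](C)C`, and the products are `N[CH:4]=[CH2:1]` and `C=C[C:5](=O)[CH:9](C)C`. Between these pictures C9-C5 forms, C4-C9 breaks and C1-C5 breaks. The four labelled atoms make a ring of four at the saddle point.

What height did the forecaster attach to such a ring? The forecaster reasoned that a four-membered arrangement is thermally disfavoured for swapping two sigma bonds. It reasoned that the carbonyl oxygen could offer no wider cyclic relay, so the barrier should be very high. The forecaster argued that the amino group on C4 would support positive character there. It thought that the enone carbon C5 could accept the migrating carbon, so the barrier should be eased somewhat. The forecaster held that a secondary migrating carbon would shift more easily than a primary one.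

What geometry did it picture? The forecaster expected both C1-C5 and C9-C5 to be stretched well beyond a normal single bond. It expected the forming bond to be the longer of the two. The forecaster assumed a synchronous cyclic exchange, so it guessed a central transition state.

Now the calculation, geometry before energy. The saddle point shows 2.04 Å for C9-C5 and 2.59 Å for C4-C9 and 1.58 Å for C1-C5 at the transition state. Of the two bonds that break, C1-C5 at the transition state, 1.58 Å, is shorter than C4-C9, 2.59 Å.

How far has each bond come? Here charges are IAO charges and bond orders are Wiberg bond orders in the IAO basis, at B3LYP-D3(BJ)/def2-SVP on the data set's geometries. The calculation gives a bond order of 0.51 for C9-C5 at the transition state, a bond order of 0.14 for C4-C9 and a bond order of 0.85 for C1-C5. Expressed as shares: C9-C5 stands at 54% of its change in bond order, C4-C9 stands at 86% of its change in bond order, and C1-C5 stands at 13% of its change in bond order. The forecaster's assumption of a synchronous exchange does not hold: C4-C9 is well ahead of C1-C5. For the ring as a whole, on average the three forming and breaking bonds stand at 51% of their change in bond order. For the fourth side of the ring the calculation gives a bond order of 1.09 for C4-C1.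

Where does charge sit on the ring? The calculation gives a charge of 0.12 e on C4 and a charge of -0.21 e on C9. On the other pair it gives a charge of 0.30 e on C5 and a charge of -0.30 e on C1.

How high is the saddle point? For what comes next, energies are given in electronic energy at B3LYP-D3/TZVP in the gas phase, unless something else is named, and a barrier is counted from the reactant as the data set optimised it on its own. The energies are the RGD1 data set's own, at B3LYP-D3/TZVP; the set assigned the saddle point to this reaction with a trained classifier and reports no path followed from it at a DFT level; bond orders and charges are ours, at B3LYP-D3(BJ)/def2-SVP on the data set's geometries. The calculation gives a barrier of 76.1 kcal/mol in electronic energy at B3LYP-D3/TZVP in the gas phase (above the reactant as the data set optimised it on its own). For the two sides it gives a reaction energy of 17.4 kcal/mol in electronic energy at B3LYP-D3/TZVP in the gas phase (between the molecules of the two sides, each as the data set optimised it on its own). The way back has a 58.7 kcal/mol reverse barrier in electronic energy at B3LYP-D3/TZVP in the gas phase (above the separate products, each as the data set optimised it on its own).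

What became of the guesses? On the height: the blind forecast of 70.0 kcal/mol for the barrier in electronic energy at B3LYP-D3/TZVP in the gas phase (above the reactant as the data set optimised it on its own) came out 6.1 kcal/mol too low. On the forming bond: the blind forecast of 2.25 Å for C9-C5 at the transition state came out 0.21 Å too long. On the bond between the methylene carbon and the carbonyl carbon: the forecast of 2.15 Å for C1-C5 came out 0.57 Å too long. On the look of the saddle point: the blind forecast that the transition state would be central holds: this is a central transition state.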